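State which bonds change in `C=C[N:5]=[N+:1]=[N-:4].C/[CH:9]=[CH:6]\[N+](=O)[O-]>>C=C[N:5]1[N:1]=[N:4][C@@H:6]([N+](=O)[O-])[C@H:9]1C`, then follow the step along its path, from the reactant end to the product end.

Two bonds have to be made, N5-C9 and N4-C6, and no bond is drawn as broken. N5 is the nitrogen of the azide that carries the vinyl group, N1 is the central nitrogen with the formal positive charge, and N4 is the terminal nitrogen with the formal negative charge. On the other partner, C9 carries the methyl group and C6 carries the nitro group, and these two groups stand on the same side of the double bond as drawn. C9-C6 drops to a single bond, and so does N5-N1. So the methyl-bearing carbon C9 is joined to N5, and the nitro-bearing carbon C6 is joined to N4. The nitro group keeps its formal charges on both sides of the arrow, and it stays on C6. The vinyl group stays on N5, and its carbon-carbon double bond is untouched. In the product the formal charges on N1 and N4 are gone, and these two atoms are joined by a double bond as drawn. Each of C6 and C9 keeps one hydrogen atom. The product holds a five-membered ring of three nitrogen atoms and two carbon atoms.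

The step drawn here, read from left to right, is a 1,3-dipolar cycloaddition of an azide to an alkene. Along the path the bonds change in one stage. The setting, unless another is named: electronic energy, B3LYP-D3(BJ)/def2-SVP, the gas phase; a barrier is measured from the complex of the two partners. The charges are IAO charges and the bond orders are of Wiberg's kind, in the IAO basis.

Where does the transition state lie? Early or late is judged here by the bond orders: on average the two forming bonds have come 36% of their way at the transition state (early under 40%, late over 60%), which makes it early; the place on the way, in per cent of the stretch, is a second measure. 45% of the stretch of the path in which the bonds change lies before the transition state. Look at N5-C9 and N4-C6 at that place. 45% into the stretch of the path in which the bonds change, the electronic energy at B3LYP-D3(BJ)/def2-SVP in the gas phase stands at 18.9 kcal/mol above the complex of the two partners; N5-C9 is 2.08 Å long (bond order 0.37), N4-C6 is 2.16 Å long (0.34).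

How high is the barrier of this step? In the calculation this step has a barrier above the complex of the two partners, in electronic energy at B3LYP-D3(BJ)/def2-SVP in the gas phase that comes to 18.9 kcal/mol. Beside it stands a barrier above the complex of the two partners, in electronic energy at ωB97M-V/def2-TZVP//B3LYP-D3(BJ)/def2-SVP in the gas phase that comes to 22.2 kcal/mol.

Then look again at N5-C9 and N4-C6, the two bonds of the new ring. 73% into the stretch of the path in which the bonds change, the electronic energy at B3LYP-D3(BJ)/def2-SVP in the gas phase stands at 8.9 kcal/mol above the complex of the two partners; N5-C9 is 1.80 Å long (bond order 0.70), N4-C6 is 1.86 Å long (0.70). At 73% of that stretch the path is not yet at its end: the energy there lies 28.0 kcal/mol above the minimum at the product end of the path. The calculation finds a -19.1 kcal/mol reaction energy between the minima at the two ends of the path, in electronic energy at B3LYP-D3(BJ)/def2-SVP in the gas phase.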